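`O=C1CCCC/C1=C\c1ccc(OC(=O)c2cc[c:5]([Br:3])cc2)cc1.[Cu:2]<-1(<-[NH](CC[NH:4]1C)C)[N:1]1C(CCC1)=[O:6]`

The organic partner is an aryl bromide, with Br3 on ring carbon C5 of a benzoate whose ester oxygen leads to a phenyl ring, and that ring is joined by an alkene to a cyclohexanone, next to its ketone carbon. The step: `O=C1CCCC/C1=C\c1ccc(OC(=O)c2cc[c:5]([Br:3])cc2)cc1.[Cu:2]<-1(<-[NH](CC[NH:4]1C)C)[N:1]1C(CCC1)=[O:6]>>[Cu:2]<-1([Br:3])([N:1]2CCCC2=[O:6])(<-[NH:4](C)CC[NH]1C)[c:5]1ccc(cc1)C(=O)Oc1ccc(cc1)/C=C1/C(CCCC1)=O`. The two molecules form a single complex at the start. In the starting complex Cu2 holds dimethylethylenediamine and a deprotonated pyrrolidinone. H4 sits on a diamine nitrogen, and O6 is the carbonyl oxygen of the ring bonded to Cu2 through N1. At the start the aryl halide lies beside the complex and is not bound to Cu2, so the barrier holds its whole approach. Behind structures and energies stands OrbMol v2, which is a neural network potential. In the drawing Cu2-C5 and Cu2-Br3 form while C5-Br3 breaks. What happens here is the cleavage of an aryl-halogen bond at a neutral copper complex, an oxidative addition. All three points were computed with paired spins, as a singlet.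

The forecaster had the drawing, the kind of step, the method and a note on the starting form, but no number. The forecaster began with the metal, an electron-rich copper centre, where the anionic ring nitrogen and the neutral diamine together pushed the filled d orbitals up far enough to attack the carbon-bromine antibonding orbital. The forecaster judged that the ester para to C5 withdrew electrons and lowered that acceptor orbital, a moderate help, though the ring stood between it and C5 and the distant enone added little. The step still looked demanding to the forecaster, for copper had to give up its closed shell and reach a high-energy state, while the dispersion and weak contacts between arene and complex that helped the start were lost or reshaped at the saddle. The product was pictured as crowded and only modestly stabilised, its new bonds to Cu2 failing to repay the broken carbon-bromine bond and the oxidation cost, which put it uphill. The forecaster reasoned that an uphill step pointed to a fairly late saddle with a triangular geometry around Cu2, C5 and Br3, the bond from Cu2 to C5 almost formed and the carbon-bromine bond stretched, with the bromide moving onto the metal as charge flowed into the ring carbon.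

OrbMol v2 imitates ωB97M-V/def2-TZVPD; a small network trained at that level on similar steps corrected its electronic energies. The electronic energies hold no zero-point energy. Gas-phase electronic energy is meant, counted from the first minimum. The computation returns a saddle point 20.9 kcal/mol above the start. The barrier counts from a single conformer and arrangement of the partners, and a lower one may exist. For the barrier the guess came to 26.0 kcal/mol, 5.1 kcal/mol too high. The second minimum sits 12.6 kcal/mol above the first, and the step has a barrier that comes to 8.3 kcal/mol for the way back. The guess for the end minus the start, 9.0 kcal/mol, lay 3.6 kcal/mol too low.

On to the geometry, bond by bond. C5-Br3 passes from 1.89 Å through 2.28 Å in the transition state to 3.01 Å, and the guess of 2.15 Å for C5-Br3 at the saddle ended up 0.13 Å too short. Cu2-C5 goes from 1.99 Å at the transition state to 1.90 Å after the step, and on Cu2-C5 in the transition structure the forecaster said 1.97 Å, which is 0.02 Å too short. Cu2-Br3 is 2.34 Å both at the transition state and after the step. At the transition state Cu2-N1 is 1.98 Å, after the step 1.90 Å. The angle C5-Cu2-Br3 is 63° in the transition structure and 90° after the step. The angle N1-Cu2-C5 is 91° in the transition state and 82° after the step. The distance H4···O6 is 1.9 Å before the step, 1.9 Å at the transition state and 2.1 Å after the step. This is one step of the cycle, from a complex treated as already formed. One nitrogen of the chelating ligand is held only loosely by copper once this step has ended.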